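Read the bonds off the drawn reaction, `C[C@:1]1(c2ccoc2)[CH2:2][C:5](=O)[O:4]1>>C[C:1](c1ccoc1)=[CH2:2].O=[C:5]=[O:4]`: C2-C5 and C1-O4 break, C2-C1 rises to a double bond, and O4-C5 rises to a double bond.

As drawn, from left to right, this step is a loss of carbon dioxide from a beta-lactone ([2+2] cycloreversion to an alkene).

I start with the reactant, `C[C@:1]1(c2ccoc2)[CH2:2][C:5](=O)[O:4]1`. Its four-membered ring is made of C1, C2, C5 and O4. Going round that ring, the two bonds that break stand across from each other, and the two that rise to double bonds stand across from each other as well. C5 is the carbonyl carbon of the lactone, so it carries one oxygen outside the ring and O4 inside it. O4 has no other neighbours than C1 and C5. C2 is a methylene group between C1 and C5, with its two hydrogens and nothing else on it. C1 carries no hydrogen: its four neighbours are O4, C2, a methyl group and a furan ring, and these four differ, so C1 is a stereocentre as drawn. The furan ring is joined to C1 through one of its carbons that has no bond to the furan oxygen.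

Now cut C2-C5 and C1-O4, and the ring falls into two fragments. One fragment holds C1 and C2, and it is the alkene `[CH2:2]=[C:1](C)c1ccoc1`. There C2 is a methylene end, double-bonded to C1, and C1 keeps its methyl group and its furan ring. In the alkene C1 has three neighbours, and the stereocentre is gone. The double bond stands directly on the furan ring. The other fragment holds C5, O4 and the carbonyl oxygen, and it is carbon dioxide, `O=[C:5]=[O:4]`, with C5 double-bonded to both oxygens. Every hydrogen stays on the carbon that bears it in the reactant, and the furan ring is the same on both sides of the arrow.

That is all the structures give me. How far have C2-C5 and C1-O4 come at the saddle point, and where does that put this step among the others of its class?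

Energies are electronic, at B3LYP-D3(BJ)/def2-SVP in the gas phase, counted from the minimum at the reactant end of the path; how far a bond has come means the share made of its change in Wiberg bond order between the path's two ends. The step has a barrier of 28.5 kcal/mol and a reaction energy of -14.3 kcal/mol. The saddle point has C2-C5 at 1.69 Å (bond order 0.67) and C1-O4 at 2.29 Å (bond order 0.13). On the mean the two breaking bonds have come 57% of their way at the saddle point; the 142 steps of its class computed alike show a median of 59%, eight of ten between 57% and 60%: this step lies at the lower edge of that span, within a point of its end. These steps split at their median reaction energy, -14.7 kcal/mol: the more downhill half has its saddle points at a median of 59%, the other half at 59%: within a point of each other: in this class the two halves do not part; this step is of the less downhill half. Three classes, computed alike and ordered by their median reaction energies, each with that median and, behind it, the median of how far the bonds have come at its saddle points: 166 steps of the kind an intramolecular Diels-Alder reaction: -36.3 kcal/mol, 35%; this step's own class, 142 steps: -14.7 kcal/mol, 59%; 333 steps of the kind a cheletropic loss of carbon monoxide from a cyclic ketone to a diene: +28.4 kcal/mol, 58%. Of every 100 steps of this step's class 0 have the bond in C2-C5's place further along at the saddle point, 98 the one in C1-O4's place, and in 2 the two are level or no call can be made; in this step C1-O4 is the further along. A next step of this step's class has 2 points to allow for around the class's median: eight of ten or more of its steps keep within that.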